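On the ketene `C[C:2](=[C:3]=O)C(C)C`, the terminal carbon C2 carries a methyl group and an isopropyl group and is doubly bonded to the central carbon C3, which in turn carries the ketene oxygen. The other reactant, formaldehyde `[CH2:8]=[O:9]`, has its methylene carbon C8 doubly bonded to O9. Two bonds form, one between C2 and C8 and one between C3 and O9. C2-C3 drops to a single bond, and C8-O9 drops to a single bond. The product `CC(C)[C@]1(C)COC1=O` is a four-membered lactone.

The forecaster pictured C3 as the electrophilic centre of the ketene with a low-lying empty orbital. It reasoned that O9 would act as a lone-pair donor toward that carbon. That pairing should be the first contact to develop, so C3-O9 was expected to change before C2-C8. The forecaster reasoned that C2-C8 would pair the nucleophilic terminal carbon with the electrophilic formaldehyde carbon. That bond was expected to lag because the ketene would have to bend first. The forecaster argued that the methyl and isopropyl groups would raise the electron density on C2 and lower the electrophilicity of C3. The oxygen attack should slow as a result. The forecaster thought that formaldehyde would add no cost of its own. The unactivated carbonyl and the closing ring should both add to the barrier. With the two bonds so unequal in character, the path was expected to pass one saddle point and to run in two stages. A first stage should build C3-O9, and a separate stage should close C2-C8. The transition state was expected to be central.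

Now the path, from the reactant end to the product end. For the calculation, the level is B3LYP-D3(BJ)/def2-SVP in the gas phase and the energies are given in electronic energy, unless something else is named; a barrier is counted from the complex of the two partners. Bond orders are Wiberg bond orders in the IAO basis. The atoms to watch are the two pairs at the ends of the new bonds. At 26% of the stretch of the path in which the bonds change the electronic energy at B3LYP-D3(BJ)/def2-SVP in the gas phase is 26.2 kcal/mol above the complex of the two partners, with C2-C8 at 2.22 Å (bond order 0.28), C3-O9 at 2.06 Å (0.22).

Where does the transition state lie? The transition state lies at 31% of the stretch of the path in which the bonds change. The blind forecast that the transition state would be central does not hold: judged by how far the bond changes have come, the transition state is early. The saddle point stands at a 26.9 kcal/mol barrier in electronic energy above the complex of the two partners at B3LYP-D3(BJ)/def2-SVP in the gas phase. Beside it stands a 28.2 kcal/mol barrier in electronic energy above the complex of the two partners at ωB97M-V/def2-TZVP//B3LYP-D3(BJ)/def2-SVP in the gas phase. On the height of the climb, the blind forecast of 30.0 kcal/mol for the barrier in electronic energy above the complex of the two partners at B3LYP-D3(BJ)/def2-SVP in the gas phase lies 3.1 kcal/mol over the calculated value.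

Past the saddle point, the eye goes to the same two pairs of atoms at the product end, where they belong to the ring. At 99% of the stretch of the path in which the bonds change the electronic energy at B3LYP-D3(BJ)/def2-SVP in the gas phase is 16.8 kcal/mol below the complex of the two partners, with C2-C8 at 1.59 Å (bond order 0.94), C3-O9 at 1.38 Å (0.99).

Do the two new bonds change together or one after the other? C2-C8 is half changed at 40% of the stretch of the path in which the bonds change, and C3-O9 is half changed at 44% of that stretch. For the sequence, the blind forecast that C3-O9 would change before C2-C8 along the path stays open: the calculation does not settle it. The shape of the whole path remains: the forecast that the path would run in two stages does not hold: the path has a single stage.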